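`CC/[CH:2]=[N+:9](/C)[O-:4].N#CC[CH:6]=[CH2:8]`

Five atoms carry all the change in this step: C2, N9 and O4 of `CC/[CH:2]=[N+:9](/C)[O-:4]`, and C6 and C8 of `N#CC[CH:6]=[CH2:8]`. At the saddle point these reacting atoms form a ring of five, and the approach is endo. The whole step reads `CC/[CH:2]=[N+:9](/C)[O-:4].N#CC[CH:6]=[CH2:8]>>CC[C@@H:2]1[N:9](C)[O:4][CH2:8][C@H:6]1CC#N`.

Start with what the drawings say. In the nitrone, C2 bears an ethyl group and is doubly bonded to N9. N9 bears a methyl group and a positive formal charge, and its neighbour O4 bears the negative one. In the alkene, C8 is the terminal methylene end, and C6 carries the side chain that ends in the cyano group. Two new bonds close the product ring: C2-C6 forms, and O4-C8 forms. Meanwhile C2-N9 drops to a single bond, and C6-C8 drops to a single bond. The product `CC[C@H:2]1[C@H:6](CC#N)[CH2:8][O:4][N:9]1C` holds O4 next to N9, with the formal charges gone and two neighbouring stereocentres, C2 and C6, set in the same step.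

So much for the bookkeeping. What I want as a bench chemist is a height and a depth. How high is the saddle point above the two free molecules, and how much energy comes back once the ring is closed? And how does the answer depend on the level that is named beside it?

A word on conventions before any energy: what follows is electronic energy at B3LYP-D3(BJ)/def2-SVP in the gas phase wherever nothing else is named, with each barrier counted from the separated molecules. The saddle point and the minima on both sides were optimised at that level, and every other level is a single point on those geometries.

For the geometry's own level the calculation finds an 8.6 kcal/mol barrier in electronic energy above the separated molecules at B3LYP-D3(BJ)/def2-SVP in the gas phase. The closed ring comes with a -28.3 kcal/mol reaction energy in electronic energy between the separate, relaxed molecules of the two sides at B3LYP-D3(BJ)/def2-SVP in the gas phase.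

Now the other levels, name by name. The next entry is a 12.4 kcal/mol barrier in electronic energy above the separated molecules at M06-2X/6-311+G(d,p)//B3LYP-D3(BJ)/def2-SVP in the gas phase. Against the starting value, going from B3LYP-D3(BJ)/def2-SVP to M06-2X/6-311+G(d,p)//B3LYP-D3(BJ)/def2-SVP, in electronic energy in the gas phase, raises the barrier, counted from the separated molecules, by 3.7 kcal/mol. The ring closure here has a -32.1 kcal/mol reaction energy in electronic energy between the separate, relaxed molecules of the two sides at M06-2X/6-311+G(d,p)//B3LYP-D3(BJ)/def2-SVP in the gas phase.

What does the same family name with the other basis set give? The computed answer is a 14.6 kcal/mol barrier in electronic energy above the separated molecules at M06-2X/def2-TZVP//B3LYP-D3(BJ)/def2-SVP in the gas phase. Here going from B3LYP-D3(BJ)/def2-SVP to M06-2X/def2-TZVP//B3LYP-D3(BJ)/def2-SVP, in electronic energy in the gas phase, raises the barrier, counted from the separated molecules, by 6.0 kcal/mol. Beside it stands a -30.0 kcal/mol reaction energy in electronic energy between the separate, relaxed molecules of the two sides at M06-2X/def2-TZVP//B3LYP-D3(BJ)/def2-SVP in the gas phase.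

Two levels remain. One of them yields a 13.3 kcal/mol barrier in electronic energy above the separated molecules at ωB97X-D/6-311+G(d,p)//B3LYP-D3(BJ)/def2-SVP in the gas phase, and going from B3LYP-D3(BJ)/def2-SVP to ωB97X-D/6-311+G(d,p)//B3LYP-D3(BJ)/def2-SVP, in electronic energy in the gas phase, raises the barrier, counted from the separated molecules, by 4.7 kcal/mol. Its value for the closed ring is a -30.5 kcal/mol reaction energy in electronic energy between the separate, relaxed molecules of the two sides at ωB97X-D/6-311+G(d,p)//B3LYP-D3(BJ)/def2-SVP in the gas phase.

The final single points return a 13.7 kcal/mol barrier in electronic energy above the separated molecules at ωB97M-V/def2-TZVP//B3LYP-D3(BJ)/def2-SVP in the gas phase. With them comes a -31.6 kcal/mol reaction energy in electronic energy between the separate, relaxed molecules of the two sides at ωB97M-V/def2-TZVP//B3LYP-D3(BJ)/def2-SVP in the gas phase. As for the difference from the geometry's own level, going from B3LYP-D3(BJ)/def2-SVP to ωB97M-V/def2-TZVP//B3LYP-D3(BJ)/def2-SVP, in electronic energy in the gas phase, raises the barrier, counted from the separated molecules, by 5.0 kcal/mol.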